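In `Cl[C:6][CH2:9]C1CCC1>>Cl/[CH:6]=[CH:9]\C1CCC1`, chlorine sits on C6 and a cyclobutyl group sits on C9. As drawn, from left to right, this step is a 1,2-shift of hydrogen in a singlet carbene. The reactant `Cl[C:6][CH2:9]C1CCC1` is a chlorocarbene: as drawn, C6 is attached to two atoms, chlorine and C9, and it bears no hydrogen. C9 is a methylene carbon, attached to H9, one further hydrogen, C6 and the cyclobutyl group. That group is a saturated ring of four carbon atoms, bound to C9 through one ring carbon; the ring holds one methine unit and three methylene units. The product `Cl/[CH:6]=[CH:9]\C1CCC1` is a chloroalkene: C6 is attached to chlorine, the former H9 and C9, and C9 is attached to its remaining hydrogen, the cyclobutyl group and C6. Neither structure carries a formal charge, and the two species are isomers built from the same atoms.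

Comparing the two structures atom by atom gives the bond changes. H9-C6 forms and H9-C9 breaks, so H9 passes from C9 to the neighbouring carbon C6. C9-C6 rises to a double bond. Counted at each carbon, C6 goes from two attached atoms to three, and C9 goes from four attached atoms to three. H9 is the one atom that changes its partner. The other hydrogen on C9 stays where it is drawn. The chlorine atom stays on C6 and the cyclobutyl group stays on C9 in both structures, each joined through a single bond on both sides of the arrow. No bond of the four-membered ring forms or breaks. The reacting atoms are therefore H9 and the two adjacent carbons C6 and C9, with chlorine on one carbon and the cyclobutyl group on the other carried through the step intact.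

A bond's progress is the share made of its change in Wiberg bond order from end to end of the path; the energies, electronic, in the gas phase, at B3LYP-D3(BJ)/def2-SVP, count from the minimum at the reactant end of the path. The barrier comes to 8.6 kcal/mol, the reaction energy to -61.9 kcal/mol. The saddle point in numbers: H9-C6 1.35 Å (bond order 0.42) and H9-C9 1.29 Å (bond order 0.49). At the saddle point the two forming and breaking bonds have come 43% of their way on the mean; its class, 74 steps computed alike, has a median of 48%, with eight of ten from 38% to 52%: this step lies inside that span. Cut in two at their median reaction energy, -53.6 kcal/mol, these steps part so: the more downhill half has its saddle points at a median of 44%, the other half at 51%: in this class the bonds have come less far at the saddle points of the more downhill steps; this step is of the more downhill half. Its class beside two others computed alike, in the order of their median reaction energies; each gives that median and the median of how far the bonds have come at the saddle points: this step's class, 74 steps: -53.6 kcal/mol, 48%; a 6 pi electrocyclic ring closure, 174 steps: -22.7 kcal/mol, 40%; an uncatalysed transfer of two hydrogens from an alcohol to an imine, 38 steps: +2.2 kcal/mol, 52%. Eight of ten or more of the steps of this step's class keep within 10 points of its median; allow for as much on a next step of the class; less far the more downhill that next step is.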